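`C[C:5]#[CH:3].C[S:7][OH:8]`

A methyl group sits on C5 of the alkyne `C[C:5]#[CH:3]` and one hydrogen on C3; in the sulfenic acid `C[S:7][OH:8]`, a methyl group sits on S7, which is bonded to O8, and O8 carries H8. The product side holds one molecule, the vinyl sulfoxide `C[C:5](=[CH2:3])[S@:7](C)=[O:8]`. The step drawn here, read from left to right, is a syn addition of a sulfenic acid to an alkyne over five centres, giving the vinyl sulfoxide. Two bonds are new on the product side, C3-H8 and C5-S7, and one is gone, O8-H8. H8 passes from O8 to C3. C3-C5, a triple bond on the left, is drawn as a double bond on the right. The bond between sulfur and oxygen is drawn single in the acid and double in the sulfoxide. C3 ends with two hydrogens, the former H8 and its original one. C5 bears its methyl group and S7. S7 bears its methyl group, O8 and C5, and is drawn as a stereocentre. The geometries come from B3LYP-D3(BJ)/def2-SVP and stay the same at both levels; the energies are electronic, in the gas phase; a reaction energy is the difference between the separate, relaxed molecules of the two sides. This step's reaction energy reads -27.3 kcal/mol at M06-2X/def2-TZVP and -30.0 kcal/mol at ωB97M-V/def2-TZVP: a shift of -2.7 kcal/mol. For this class (289 counted steps), the same change of level shifts the reaction energy by -2.9 kcal/mol in the median, by -3.4 kcal/mol to -2.6 kcal/mol in eight of ten; this step, one of those counted, lies inside that span. Given a further step of the class, take 2.9 kcal/mol off its reaction energy at M06-2X/def2-TZVP to estimate the one at ωB97M-V/def2-TZVP; 0.5 kcal/mol is the margin, as far as that span reaches from the median; such a margin covers the move from one level to the other and says nothing of the error left at the second. For this step the rule yields -27.3 kcal/mol less 2.9 kcal/mol, that is -30.2 kcal/mol, against -30.0 kcal/mol at ωB97M-V/def2-TZVP; the difference, 0.2 kcal/mol, is inside the margin.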